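`Br[c:2]1o[cH:5][cH:7][cH:1]1.O=C[C:9](F)=[CH2:6]>>O=C[C@:9]1(F)[C@@H:5]2O[C@@:2](Br)([CH:1]=[CH:7]2)[CH2:6]1`

`CC[c:2]1o[cH:5][cH:7][cH:1]1.O=C[C:9](F)=[CH2:6]>>CC[C@:2]12O[C@H:5]([CH:7]=[CH:1]1)[C@@:9](F)(C=O)[CH2:6]2`

The two reactions drawn here belong to one class: read from left to right, each is a Diels-Alder reaction.

The single change between the two structures stands on C2 of the furan ring: the bromo member carries a bromine atom there, the ethyl member an ethyl group. In each reaction the furan is the diene, with C2 and C5 as its ends, C1 and C7 between them, and the ring oxygen joining C2 to C5 directly. The dienophile is the same molecule in both, a propenal in which C9 carries a fluorine atom and a formyl group and is double-bonded to the methylene carbon C6. In both members C2-C6 and C5-C9 form as new carbon-carbon bonds, and no bond breaks. C2-C1 and C7-C5 drop to single bonds, C6-C9 drops to a single bond, and C1-C7 rises to a double bond. The varied group sits directly on a reacting atom, for C2 is one end of the new bond to C6. Each product is a bridged bicycle: a six-membered carbon ring of C2, C1, C7, C5, C9 and C6, spanned by the oxygen between C2 and C5. The bromine atom or the ethyl group stands at the bridgehead C2, a hydrogen at the bridgehead C5.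

A gap is called only where it is larger than 1.0 kcal/mol; electronic energy and the gas phase apply to every barrier here; either member's barrier starts from the separated molecules; no structure is optimised anew for either level: the geometries are those of B3LYP-D3(BJ)/def2-SVP. At B3LYP-D3(BJ)/def2-SVP the calculation gives 13.8 kcal/mol for the bromo member and 12.8 kcal/mol for the ethyl member; with 1.0 kcal/mol between the two, the barriers are too close to call. For the bromo member the barrier at ωB97M-V/def2-TZVP is 18.8 kcal/mol, for the ethyl member it is 17.7 kcal/mol, a gap of 1.1 kcal/mol with the ethyl member as the lower. The barriers move by +5.0 kcal/mol for the bromo member and by +4.9 kcal/mol for the ethyl member between B3LYP-D3(BJ)/def2-SVP and ωB97M-V/def2-TZVP; the gap between the two, counted as the ethyl member's barrier less the bromo member's, changes from -1.0 kcal/mol to -1.1 kcal/mol, by 0.1 kcal/mol. Over 3,504 counted pairs, made of 3,747 reactions of this class, the sizes of the moves have these medians: 6.8 kcal/mol for a barrier, 0.4 kcal/mol for a gap; for eight of ten gaps the move is 0.8 kcal/mol or less; of the 2,050 pairs whose gap is called at B3LYP-D3(BJ)/def2-SVP, the order at ωB97M-V/def2-TZVP is the same in 1,708, the reverse in 3 and too close to call in 339; this pair is one of those counted. When a further pair of the class is taken up, carry the gap over from B3LYP-D3(BJ)/def2-SVP to ωB97M-V/def2-TZVP unchanged and allow 0.8 kcal/mol, which covers eight cases of ten; a barrier by itself moves by 6.8 kcal/mol in the median, at least twice as far as a gap (0.4 kcal/mol); the 0.8 kcal/mol comes from the spread of the gaps' moves and says nothing of the error of either level. The gap of this pair moves by 0.1 kcal/mol, which lies within the 0.8 kcal/mol that covers eight cases of ten; at B3LYP-D3(BJ)/def2-SVP the two are too close to call; at ωB97M-V/def2-TZVP the ethyl member has the lower barrier.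

How often such an estimate holds was counted on some computed cases of the class; for further cases it may hold less often.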